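`O=c1o[cH:7][cH:3][cH:4][c:9]1Cl.COB(OC)[C:8]#[CH:2]>>COB(OC)[C:8]1=[CH:2][C@@:9]2(Cl)C(=O)O[C@@H:7]1[CH:3]=[CH:4]2`

`O=c1o[cH:7][cH:3][cH:4][c:9]1Cl.[CH:2]#[CH:8]>>O=C1O[C@@H:7]2[CH:3]=[CH:4][C@@:9]1(Cl)[CH:2]=[CH:8]2`

The pair shown is made of two reactions of a single class: each time, from left to right as drawn, a Diels-Alder reaction of a 2-pyrone with an alkyne.

Same in both: the left-hand molecule `O=c1o[cH:7][cH:3][cH:4][c:9]1Cl`, a six-membered lactone ring carrying one chlorine. Round the ring from the ring oxygen the atoms run C7, C3, C4, C9, then the carbonyl carbon, and the chlorine is on C9. Beside it on the left-hand side stands an alkyne with the triple bond C2-C8: `C#CB(OC)OC` in the dimethoxyboryl member, `C#C` in the hydrogen member. On the right-hand side each member has a single bicyclic molecule: `COB(OC)C1=C[C@]2(Cl)C=C[C@H]1OC2=O` for the dimethoxyboryl member, `O=C1O[C@H]2C=C[C@]1(Cl)C=C2` for the hydrogen member.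

Two new bonds in both members: C9-C2 and C7-C8. Nothing is cut; every pair of atoms bonded on the left-hand side is still bonded on the right-hand side. Bond types do change: C2-C8 is a double bond on the right-hand side, C3-C4 rises to a double bond, and C9-C4 and C3-C7 each drop to a single bond. The drawn product has a six-membered all-carbon ring, with the lactone unit of carbonyl carbon and ring oxygen as a bridge across it.

The changed group is the one on C8: dimethoxyboryl in the dimethoxyboryl member, hydrogen in the hydrogen member. It sits directly on an atom whose bonds change, on both sides of the reaction: at the alkyne end on the left-hand side, and on the alkene carbon joined to C7 on the right-hand side.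

What is compared throughout is the reaction energy at B3LYP-D3(BJ)/def2-SVP in the gas phase; which member has the lower, that is the more negative, reaction energy is said only for differences above 1.0 kcal/mol; structures are not part of the comparison: reactants and products are those of B3LYP-D3(BJ)/def2-SVP, and so are the harmonic frequencies; either member's reaction energy is a difference between the separate, relaxed molecules of the two sides: right-hand side less left-hand side; the zero-point-corrected energy of a molecule is its electronic energy together with what its harmonic vibrations hold at absolute zero.

The dimethoxyboryl member has a reaction energy of -32.8 kcal/mol in electronic energy, the hydrogen member one of -36.8 kcal/mol; the difference comes to 4.0 kcal/mol, and the lower value belongs to the hydrogen member.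

Taken in the zero-point-corrected energy, the reaction energy is -28.9 kcal/mol in the dimethoxyboryl member's case and -32.3 kcal/mol in the hydrogen member's: the hydrogen member is lower in reaction energy by 3.4 kcal/mol.

Subtracting the dimethoxyboryl member's reaction energy from the hydrogen member's gives the energy of a formal exchange: the hydrogen member's reaction forwards, the dimethoxyboryl member's backwards.

On going from electronic energy to the zero-point-corrected energy the reaction energy of the dimethoxyboryl member shifts by +3.9 kcal/mol, the one of the hydrogen member by +4.5 kcal/mol; with its sign, the difference is -4.0 kcal/mol before and -3.4 kcal/mol after the change, 0.6 kcal/mol apart.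

The count for this class covers 550 pairs built from 320 reactions: one reaction energy shifts by 4.2 kcal/mol and a pair's difference by 0.2 kcal/mol (median sizes); in eight pairs out of ten the difference changes by 0.6 kcal/mol at most; of 430 pairs with a lower member in electronic energy, that member is still the lower in the zero-point-corrected energy in 407, the other one in none, and the call is too close in 23; the pairs counted for the class include this pair.

Looking ahead to the next pair of this class, carry the difference in electronic energy over unchanged; eight times out of ten the difference in the zero-point-corrected energy lies within 0.6 kcal/mol of that; of the 430 ranked pairs the ranking survives in 407; one reaction energy alone shifts by 4.2 kcal/mol in the median, at least double the 0.2 kcal/mol of a difference; the counts compare one setting with the other and give no verdict on the harmonic treatment.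

Carried over unchanged, this pair's difference would be off by 0.6 kcal/mol, within the 0.6 kcal/mol allowed; in electronic energy as in the zero-point-corrected energy, the lower reaction energy belongs to the hydrogen member.

How often such an estimate holds was counted on some computed cases of the class; for further cases it may hold less often.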